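Let us begin with what the forecaster had on the board and what it lacked. It could see the two structures, the bonds that change, the level, the medium and the question asked. It could see no number of the calculation. We write the step down the same way: `c1ccc([CH:5]=[N+:4]=[N-:8])cc1.C[C:7]#[C:6]c1ccoc1>>C[C:7]1=[C:6](c2ccoc2)[C@H:5](c2ccccc2)[N:4]=[N:8]1`. The step drawn here, read from left to right, is a 1,3-dipolar cycloaddition of a diazo compound to an alkyne. Partner A is `[N-:8]=[N+:4]=[CH:5]c1ccccc1`, which bears N4, C5 and N8, and partner B is `C[C:7]#[C:6]c1ccoc1`, which bears C6 and C7.

Let us read the drawing slowly. In partner A, C5 carries a hydrogen and the phenyl ring, N4 stands in the middle of the chain, and N8 is the terminal nitrogen with the formal negative charge. In partner B, C6 carries the furan ring and C7 carries the methyl group, and the two are joined by a triple bond. The new bonds are C5-C6 and N8-C7, and with them a five-membered ring closes in the product, made of C5, C6, C7, N8 and N4. As drawn, C5-N4 drops to a single bond, and the triple bond C6-C7 ends as a double bond.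

Now we follow the forecaster. It reasoned that the phenyl group on C5 would spread the negative character of the dipole over the ring and make the dipole less reactive. It judged that neither partner carried a strong electron-withdrawing group, so the match of the frontier orbitals should be only moderate. The forecaster reasoned from these two points toward a figure for the barrier above the complex of the partners. It thought that C5 would be the more nucleophilic end of the dipole and C6 the more electrophilic carbon of the alkyne, so C5-C6 should be the shorter of the two forming bonds at the transition state. The forecaster reasoned that two pi bonds would be traded for two sigma bonds and a stable ring. It expected a strongly exothermic step to reach its transition state with both forming bonds still long, and it concluded that the transition state would be early.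

Now to the calculation, and to the course of the path. The path runs in one stage. How far apart are the reacting ends at the saddle point? The optimised structure has a C5-C6 distance of 2.30 Å at the transition state, and the forecast of 2.25 Å for C5-C6 is 0.05 Å shorter than the calculated value and counts as a hit. Now the bond from the terminal nitrogen: here the geometry shows an N8-C7 distance of 2.20 Å. The forecast of 2.48 Å for N8-C7 is 0.28 Å longer than the calculated value. The guess that C5-C6 would be the shorter of the two forming bonds does not hold: N8-C7 is the shorter. For scale, the product end of the path carries a C5-C6 distance of 1.50 Å at the product end of the path and an N8-C7 distance of 1.43 Å.

A second ruler is the bond order. By bond order is meant the Wiberg bond order in the IAO basis, by charge the IAO charge, at B3LYP-D3(BJ)/def2-SVP. Let us lay the two forming bonds along that ruler: the bond order of C5-C6 at the transition state, 0.27, and that of N8-C7, 0.30, are about the same. The bonds that the partners bring with them stand at a bond order of 1.27 for C5-N4 at the transition state, a bond order of 2.42 for C6-C7 and a bond order of 2.25 for N8-N4. The two forming bonds have made 27% of their change in bond order on average. The blind forecast that the transition state would be early holds: this is an early transition state.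

What about charge between the two molecules? Taking each partner as a whole, partner A has given up 0.07 e of charge at the transition state, and partner B has taken up 0.07 e of charge at the transition state. On the orbital side, the gap from the HOMO of partner B to the LUMO of partner A at B3LYP-D3(BJ)/def2-SVP, 4.4 eV, is smaller than the gap from the HOMO of partner A to the LUMO of partner B at B3LYP-D3(BJ)/def2-SVP, 5.3 eV.

That leaves the energies, and we fix their convention now: unless the sentence names something else, read every energy as electronic energy at ωB97M-V/def2-TZVP on geometries from B3LYP-D3(BJ)/def2-SVP in the gas phase and every barrier as measured from the complex of the two partners. Over the whole step we have a -47.2 kcal/mol reaction energy at ωB97M-V/def2-TZVP//B3LYP-D3(BJ)/def2-SVP in the gas phase, in electronic energy, between the minima at the two ends of the path. What does it cost to bend the two molecules into the shape of the saddle point, and what comes back once they interact? The 19.3 kcal/mol of electronic energy to distort partner A, the 12.3 kcal/mol of electronic energy to distort partner B and the electronic interaction energy of -17.4 kcal/mol between them add up to the barrier of 14.2 kcal/mol in electronic energy above the separated molecules at B3LYP-D3(BJ)/def2-SVP in the gas phase. The number we have been working toward is a barrier of 24.0 kcal/mol at ωB97M-V/def2-TZVP//B3LYP-D3(BJ)/def2-SVP in the gas phase, in electronic energy, above the complex of the two partners. The blind forecast of 15.5 kcal/mol for the barrier in electronic energy above the complex of the two partners at ωB97M-V/def2-TZVP//B3LYP-D3(BJ)/def2-SVP in the gas phase lies 8.5 kcal/mol under the calculated value.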